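A cyano group stands on or next to a reacting atom in both molecules of this reaction, and the diazo carbon also carries a methyl ester group: `COC(=O)[C:4](C#N)=[N+:1]=[N-:5].C[C:7]#[C:2]C#N>>COC(=O)[C@@:4]1(C#N)[N:1]=[N:5][C:7](C)=[C:2]1C#N`.

The step drawn here, read from left to right, is a 1,3-dipolar cycloaddition of a diazo compound to an alkyne.

The diazo compound `COC(=O)[C:4](C#N)=[N+:1]=[N-:5]` offers a chain of three reacting atoms: C4, N1 and N5. C4 is the carbon end of the chain and bears two groups, the cyano group and the methyl ester group, each joined to it through a carbon atom. N1 is the central nitrogen, with a formal positive charge, and N5 is the terminal nitrogen, with a formal negative charge. The alkyne `C[C:7]#[C:2]C#N` holds its triple bond between C7 and C2. C7 bears a methyl group and C2 bears a cyano group, and the two ends of the triple bond are thus different. Two pairings of ends are open between these molecules, and the reaction as drawn has one of them: C4 meets C2, the carbon with the cyano group, and N5 meets C7, the carbon with the methyl group. The new bond C4-C2 forms, and the new bond N5-C7 forms in the same step. C4-N1 drops to a single bond, and C2-C7 drops to a double bond. At the saddle point of this step, the reacting atoms C4, N1, N5, C7 and C2 form a ring of five atoms.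

The product `COC(=O)[C@@:4]1(C#N)[N:1]=[N:5][C:7](C)=[C:2]1C#N` contains a new five-membered ring. Its C4 is a stereocentre, drawn in one configuration, with the ester group, the cyano group, N1 and C2 as its four substituents, and N1 and N5 carry no formal charge.

Both barriers count from the separated molecules, at B3LYP-D3(BJ)/def2-SVP in the gas phase, with geometries and harmonic frequencies of that level; in this class two molecules meet at the saddle point. Zero-point energy is what a molecule's vibrations keep at absolute zero; a barrier takes in its change from starting point to saddle point. The barrier goes from 18.6 kcal/mol in electronic energy to 19.2 kcal/mol with zero-point energy: by +0.6 kcal/mol. Four in five of 227 counted reactions of the class show a correction from +0.5 kcal/mol to +1.2 kcal/mol, median +0.8 kcal/mol. Among these reactions a correction of +0.8 kcal/mol brought the electronic barrier to the one with zero-point energy, within a margin of 0.4 kcal/mol, in at least four cases in five. Here: 18.6 kcal/mol plus 0.8 kcal/mol makes 19.4 kcal/mol, against 19.2 kcal/mol computed: 0.2 kcal/mol apart, inside the margin.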